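In `Clc1cccc([C@H:3]([CH:9]=[CH2:6])[O:2][C:5]#[N:7])c1>>Clc1cccc(/[CH:3]=[CH:9]/[CH2:6][N:7]=[C:5]=[O:2])c1` the carbon C3 carries four groups: a hydrogen, a phenyl ring with a chlorine meta to the point of attachment, the alkene carbon C9, and the oxygen O2. The step drawn here, read from left to right, is a [3,3]-sigmatropic rearrangement of an allylic cyanate or thiocyanate to an isocyanate or isothiocyanate.

On the left the chain of reacting atoms runs from N7 through C5 and O2 to C3, then on through C9 to C6. O2 has two neighbours, C3 and C5. C5 bears no hydrogen, and N7 is the terminal atom of the cyano group, joined to C5 by a triple bond. C9 bears one hydrogen. C6, the terminal methylene carbon, bears two hydrogens and is joined to C9 by a double bond. C3 is a stereocentre as drawn.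

The two ends of that chain, N7 and C6, are the atoms that join. The N7-C6 bond forms and the O2-C3 bond breaks, in the same step. These are the one bond made and the one bond lost. The other four bonds stay in place and change their order: C5-O2 rises to a double bond, C3-C9 rises to a double bond, N7-C5 goes from triple to double, and C9-C6 drops to a single bond. At the saddle point C3, C9, C6, N7, C5 and O2 form a ring of six atoms.

What is new on the right is the isocyanate group on C6, with C5 double-bonded to both N7 and O2. Also new is the C3-C9 double bond, drawn trans, with C3 bearing the chlorophenyl ring and one hydrogen, its stereocentre gone.

Geometries from B3LYP-D3(BJ)/def2-SVP; on them electronic energies in the gas phase, barriers from the reactant at its lowest located minimum. This step's barrier reads 16.9 kcal/mol at M06-2X/def2-TZVP and 15.2 kcal/mol at ωB97M-V/def2-TZVP, a move by -1.7 kcal/mol. Among the 165 steps of its class computed alike the median move is -2.2 kcal/mol; between -2.8 kcal/mol and -1.1 kcal/mol lie eight of ten: this step lies inside that span. The barrier at M06-2X/def2-TZVP with the class's median added came within 1.1 kcal/mol of the barrier at ωB97M-V/def2-TZVP in eight of ten or more of these steps: allow for as much on a next step of the class. For this step too the sum came within the allowance: 14.7 kcal/mol, 0.5 kcal/mol from its barrier at ωB97M-V/def2-TZVP.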